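`N#C[C:8]1=[CH:5][C@:2]2(c3ccccc3)[CH2:1][CH2:9][C@H:11]1[CH:7]=[CH:6]2`

Bonds to break: C2-C1 and C11-C9, in `N#C[C:8]1=[CH:5][C@:2]2(c3ccccc3)[CH2:1][CH2:9][C@H:11]1[CH:7]=[CH:6]2>>N#C[c:8]1[cH:11][cH:7][cH:6][c:2](-c2ccccc2)[cH:5]1.[CH2:9]=[CH2:1]`. Nothing joins two atoms that were apart.

As drawn, from left to right, this step is a retro-Diels-Alder loss of an alkene from a bicyclooctadiene to an arene.

Reading the reactant: C2 and C11 are the two bridgeheads, joined by three bridges, namely C5 and C8, C6 and C7, and C1 and C9. C2 carries the phenyl group, C8 the cyano group, and C11 a hydrogen. Only the saturated bridge leaves. C1 and C9 go off as ethylene, and C9-C1 rises to a double bond. The other six atoms, C2, C5, C8, C11, C7 and C6, stay as one six-membered ring, the arene of the product, with C5 between the carbon bearing the phenyl group and the carbon bearing the cyano group.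

Note on the geometries: the saddle point and the minima on both sides were optimised at B3LYP-D3(BJ)/def2-SVP. Every other level in these notes is a single point on those geometries. Open questions for later me: how high is the barrier at the geometry's own level? What does each single-point level give for it? What does each give for the reaction energy? How far from the geometry's own barrier does each of the others land?

The level here is B3LYP-D3(BJ)/def2-SVP in the gas phase and the kind of energy electronic energy, save where another is named; a barrier is measured from the reactant at its lowest located minimum.

For this step the calculation has a barrier in electronic energy above the reactant at its lowest located minimum at B3LYP-D3(BJ)/def2-SVP in the gas phase that comes to 26.5 kcal/mol. The single points come next, one level at a time. The first yields a barrier in electronic energy above the reactant at its lowest located minimum at M06-2X/6-31G(d)//B3LYP-D3(BJ)/def2-SVP in the gas phase that comes to 32.6 kcal/mol. The second brings a barrier in electronic energy above the reactant at its lowest located minimum at PBE0-D3(BJ)/def2-TZVP//B3LYP-D3(BJ)/def2-SVP in the gas phase that comes to 30.6 kcal/mol. The third comes out with a barrier in electronic energy above the reactant at its lowest located minimum at ωB97X-D/6-311+G(d,p)//B3LYP-D3(BJ)/def2-SVP in the gas phase that comes to 34.2 kcal/mol.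

Now the two sides as separate molecules, the bridged reactant on one side, the arene and ethylene on the other. The geometry's own level assigns the step a -4.2 kcal/mol reaction energy in electronic energy between the separate, relaxed molecules of the two sides at B3LYP-D3(BJ)/def2-SVP in the gas phase. In the same order as before, the single points give a 1.7 kcal/mol reaction energy in electronic energy between the separate, relaxed molecules of the two sides at M06-2X/6-31G(d)//B3LYP-D3(BJ)/def2-SVP in the gas phase. Next comes a 1.5 kcal/mol reaction energy in electronic energy between the separate, relaxed molecules of the two sides at PBE0-D3(BJ)/def2-TZVP//B3LYP-D3(BJ)/def2-SVP in the gas phase. The third entry is a 0.0 kcal/mol reaction energy in electronic energy between the separate, relaxed molecules of the two sides at ωB97X-D/6-311+G(d,p)//B3LYP-D3(BJ)/def2-SVP in the gas phase.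

Back to the barrier, for the distance of each single point from the geometry's own number, again in the same order. With B3LYP-D3(BJ)/def2-SVP as the reference, M06-2X/6-31G(d)//B3LYP-D3(BJ)/def2-SVP gives a barrier, counted from the reactant at its lowest located minimum, that is 6.1 kcal/mol higher, in electronic energy in the gas phase. Next, with B3LYP-D3(BJ)/def2-SVP as the reference, PBE0-D3(BJ)/def2-TZVP//B3LYP-D3(BJ)/def2-SVP gives a barrier, counted from the reactant at its lowest located minimum, that is 4.1 kcal/mol higher, in electronic energy in the gas phase. And for the third, with B3LYP-D3(BJ)/def2-SVP as the reference, ωB97X-D/6-311+G(d,p)//B3LYP-D3(BJ)/def2-SVP gives a barrier, counted from the reactant at its lowest located minimum, that is 7.7 kcal/mol higher, in electronic energy in the gas phase.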